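Notes to self on the ethanol and ynamine hydrogen transfer. What the forecaster could see: the two drawn reactants, the two drawn products, the list of bonds that change, and the method that the energies would come from. What it could not see: any length, any bond order, any energy from the calculation. Everything it said had to come from the drawings.

The drawings first. Partner A is `C[CH2:6][OH:1]`, which bears O1, C6, H6 and H1, and partner B is `[CH:3]#[C:4]N`, which bears C3 and C4. The whole labelled step is `C[CH2:6][OH:1].N[C:4]#[CH:3]>>C[CH:6]=[O:1].N[CH:4]=[CH2:3]`. Two hydrogens leave partner A and end on partner B. H6 sits on the carbinol carbon C6, and H1 sits on the oxygen O1. C6-H6 breaks and O1-H1 breaks. H6-C4 forms and H1-C3 forms. C4 is the alkyne carbon that carries the amino group, and C3 is the terminal one. C6-O1 rises to a double bond, which gives `C[CH:6]=[O:1]`. C4-C3 drops to a double bond, which gives `[CH2:3]=[CH:4]N`. The reacting atoms O1, C6, H6, C4, C3 and H1 close a ring of six atoms at the transition state.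

Now the forecast. The forecaster reasoned that the nitrogen lone pair would push electron density onto C3. It reasoned that C3 should therefore be the site that takes a proton, and that C4 should be the site short of electrons. The forecaster pictured H1 as the protic hydrogen that should go to C3, and it pictured H6 as the hydridic one that should go to C4. The forecaster thought that the amino group would ease the step and that the methyl group on C6 would help the carbonyl group as it develops. It still expected a costly climb, since two strong bonds to hydrogen would have to be cleaved at once in a cyclic array. On the lengths, the forecaster expected H1-C3 to be the shorter and more bond-like of the two new contacts, because C3 should pull the proton while the hydride motion would wait for positive charge at C4. The forecaster argued that hydrogenating a triple bond should release more than dehydrogenating an alcohol costs, so it expected a transition state that would not be late. The geometry should then lie midway between the two ends, and central was its call.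

On to the calculation, geometry before energy. For the hydrogen coming off carbon, the optimised saddle point has H6-C4 at 1.54 Å at the transition state, with the old bond C6-H6 at 1.23 Å. The forecast of 1.55 Å for H6-C4 came out 0.01 Å too long, which counts as a hit. For the hydrogen coming off oxygen, the same structure shows H1-C3 at 1.32 Å and O1-H1 at 1.24 Å. On this second contact, the forecast of 1.40 Å for H1-C3 came out 0.08 Å too long, which counts as a hit. The mode that carries the system over the top has a single imaginary frequency of 1417i cm-1.

How far have the bonds come? A convention for my later self: bond orders are Wiberg bond orders in the IAO basis and charges are IAO charges, at B3LYP-D3(BJ)/def2-SVP. By that count, H6-C4 stands at 31% of its change in bond order at the transition state, and C6-H6 stands at 31% of its change in bond order. For the other hydrogen, H1-C3 stands at 50% of its change in bond order, and O1-H1 stands at 51% of its change in bond order. Over the set, the four forming and breaking bonds have made 41% of their change in bond order on average. As for where the saddle point lies along the path, the blind forecast that the transition state would be central holds: this is a central transition state.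

Last the energies, and the convention needs writing down once: energies are given in electronic energy at ωB97M-V/def2-TZVP//B3LYP-D3(BJ)/def2-SVP in the gas phase, unless something else is named, and a barrier is counted from the separated molecules. The two sides of the step are separated by a -31.3 kcal/mol reaction energy in electronic energy between the separate, relaxed molecules of the two sides at ωB97M-V/def2-TZVP//B3LYP-D3(BJ)/def2-SVP in the gas phase. At the geometry level I can split the climb into parts: the 40.8 kcal/mol of electronic energy to distort partner A, the 19.8 kcal/mol of electronic energy to distort partner B and the electronic interaction energy of -37.1 kcal/mol between them add up to the barrier of 23.5 kcal/mol in electronic energy above the separated molecules at B3LYP-D3(BJ)/def2-SVP in the gas phase. The refined single point yields a barrier of 34.5 kcal/mol in electronic energy above the separated molecules at ωB97M-V/def2-TZVP//B3LYP-D3(BJ)/def2-SVP in the gas phase. Concerning that height, the blind forecast of 33.0 kcal/mol for the barrier in electronic energy above the separated molecules at ωB97M-V/def2-TZVP//B3LYP-D3(BJ)/def2-SVP in the gas phase came out 1.5 kcal/mol too low, which counts as a hit.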